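Trace the reaction of the two structures below from the reactant end to the product end, and state where the transition state lies and how high its barrier stands.

In `COC(=O)[N-:2]/[N+:4](C)=[N:3]/C`, N2 carries the methoxycarbonyl group and a formal negative charge, N4 carries a methyl group and a formal positive charge, and N3 carries a methyl group and a double bond to N4. In `FC[C:7]#[CH:6]`, C7 carries the fluoromethyl group, C6 carries a hydrogen, and a triple bond joins C7 to C6. The reaction as drawn links these atoms: `COC(=O)[N-:2]/[N+:4](C)=[N:3]/C.FC[C:7]#[CH:6]>>COC(=O)[N:2]1[N:4](C)[N:3](C)[C:7](CF)=[CH:6]1`. The step drawn here, read from left to right, is a 1,3-dipolar cycloaddition of an azimine to an alkyne.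

Two bonds form, N3-C7 and N2-C6. Each joins an end of the three-nitrogen chain to an end of the alkyne. The product `COC(=O)[N:2]1[CH:6]=[C:7](CF)[N:3](C)[N:4]1C` holds a ring of five atoms, with three nitrogens and two carbons in it. N3-N4 drops to a single bond, and C7-C6 is drawn double on the right-hand side. The methoxycarbonyl group stays on N2, and the fluoromethyl group stays on C7, next to N3 in the ring.

A word on the numbers that come: unless something else is named, an energy here is an electronic energy at B3LYP-D3(BJ)/def2-SVP in the gas phase, and a barrier is counted from the complex of the two partners. Likewise, charges are IAO charges and bond orders are Wiberg bond orders in the IAO basis. The path has a single stage.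

For the new bonds N3-C7 and N2-C6, at 25% of the stretch of the path in which the bonds change the electronic energy at B3LYP-D3(BJ)/def2-SVP in the gas phase is 11.5 kcal/mol above the complex of the two partners, with N3-C7 at 2.40 Å (bond order 0.15), N2-C6 at 2.33 Å (0.16).

Where does the transition state lie? The transition state comes at 42% of the stretch of the path in which the bonds change. What do N3-C7 and N2-C6 look like at the transition state? At 42% of the stretch of the path in which the bonds change the electronic energy at B3LYP-D3(BJ)/def2-SVP in the gas phase is 14.1 kcal/mol above the complex of the two partners, with N3-C7 at 2.21 Å (bond order 0.31), N2-C6 at 2.11 Å (0.34). How far have the bond changes come at that point? Judged by how far the bond changes have come at the transition state, 31% on average (under 40% early, over 60% late), the transition state is early; the per cent of the stretch says where it lies on the way, which is another measure. How high does the transition state stand? The transition state has a 14.1 kcal/mol barrier in electronic energy above the complex of the two partners at B3LYP-D3(BJ)/def2-SVP in the gas phase. Beside it stands a 17.1 kcal/mol barrier in electronic energy above the complex of the two partners at ωB97M-V/def2-TZVP//B3LYP-D3(BJ)/def2-SVP in the gas phase.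

Now N3-C7 and N2-C6 once more: at 99% of the stretch of the path in which the bonds change the electronic energy at B3LYP-D3(BJ)/def2-SVP in the gas phase is 31.8 kcal/mol below the complex of the two partners, with N3-C7 at 1.49 Å (bond order 1.03), N2-C6 at 1.49 Å (0.96). The point at 99% of that stretch is not the path's end: its energy stands 16.5 kcal/mol above the minimum at the product end of the path. The calculation gives a -48.3 kcal/mol reaction energy in electronic energy between the minima at the two ends of the path at B3LYP-D3(BJ)/def2-SVP in the gas phase.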